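What happens to the barrier of this cycloaddition when the fluorine beside the aldehyde is swapped for an oxazol-2-yl ring?

Let us look at the partners as drawn, here for the oxazol-2-yl member: `COC(=O)[C:5]1=[CH:3]C[CH:9]=[CH:7]1.c1coc(C[CH:1]=[O:8])n1>>COC(=O)[C:5]1=[CH:7][C@H:9]2C[C@@H:3]1[O:8][C@H:1]2Cc1ncco1`. The five-membered ring carries an ester group on C5, and C5 is bonded to C3, an atom that gains a bond. In the aldehyde, C1 bears a methylene carbon. On that carbon stands the group we change: an oxazol-2-yl ring in one member, a fluorine in the other. The changed group therefore sits next to C1 and on no reacting atom itself. Two bonds form, C9-C1 and C3-O8, while C1-O8, C3-C5 and C7-C9 drop to single bonds and C5-C7 rises to a double bond. In both members the reacting atoms form a ring of six atoms, and the path is endo.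

What could one foresee from the structures alone? The forecaster reasoned that fluorine would pull on C1 through the saturated carbon somewhat more sharply than the oxazole ring, and it judged that this should give the fluoro member a slight edge. The forecaster also reasoned that the endo path would let the flat oxazole ring gain attractive contact with the diene and its ester group, while a single fluorine would offer little such surface. The forecaster concluded that this contact should outweigh the inductive edge, and it expected the oxazol-2-yl member to have the lower barrier by a gap that it guessed in advance.

Here the level is ωB97M-V/def2-TZVP//B3LYP-D3(BJ)/def2-SVP in the gas phase, energies are told in electronic energy and a barrier is measured from the separated molecules, save where something else is named. As to the order of the two members, the blind forecast that the oxazol-2-yl member would have the lower barrier does not hold: the barrier in electronic energy above the separated molecules at ωB97M-V/def2-TZVP//B3LYP-D3(BJ)/def2-SVP in the gas phase for the oxazol-2-yl member, 17.0 kcal/mol, is higher than that for the fluoro member, 15.9 kcal/mol. Between the two members, the barrier in electronic energy above the separated molecules at ωB97M-V/def2-TZVP//B3LYP-D3(BJ)/def2-SVP in the gas phase of the oxazol-2-yl member lies 1.1 kcal/mol above that of the fluoro member. For the size of that gap, the blind forecast of 1.5 kcal/mol for the gap by which the oxazol-2-yl member would lie below the other, both barriers taken in electronic energy above the separated molecules at ωB97M-V/def2-TZVP//B3LYP-D3(BJ)/def2-SVP in the gas phase, came out 2.6 kcal/mol too large.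

Now let us turn to each transition state. The change stands next to C1, and the bond to ask about is C9-C1, then C3-O8, and then the charges on those atoms. For what comes next, bond orders are Wiberg bond orders in the IAO basis and charges are IAO charges, at B3LYP-D3(BJ)/def2-SVP. The two members are about the same in the C9-C1 distance, the C3-O8 distance, the charge on C9, the charge on C3, the charge on C1 and the charge on O8, all at the transition state. For the position on the path, the transition state is central in both members. At the end of the step, the reaction energy in electronic energy between the separate, relaxed molecules of the two sides at ωB97M-V/def2-TZVP//B3LYP-D3(BJ)/def2-SVP in the gas phase for the fluoro member, -15.0 kcal/mol, and that for the oxazol-2-yl member, -14.0 kcal/mol, are about the same. Finally, the barrier in electronic energy above the separated molecules at B3LYP-D3(BJ)/def2-SVP in the gas phase for the fluoro member, 12.0 kcal/mol, and that for the oxazol-2-yl member, 12.3 kcal/mol, are about the same.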